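Two substituted partners meet in this case, with an aryl group and a methyl group at the ends of the three-atom chain of one, and a chlorine atom at one end of the other: `COc1ccc([C:9]#[N+:7][N-:8]C)cc1.Cl[C:3]#[CH:2]>>COc1ccc(-[c:9]2[n:7][n:8](C)[c:3](Cl)[cH:2]2)cc1`. In the chain, C9 carries a benzene ring with a methoxy group para to it, and a triple bond joins C9 to N7. N7 bears the formal positive charge, and its neighbour N8 bears the formal negative charge and the methyl group. The alkyne `[CH:2]#[C:3]Cl` has the chlorine atom on C3 and a hydrogen atom on C2, with a triple bond between these two carbons. On the right stands a five-membered ring that contains two adjacent nitrogen atoms.

The step drawn here, read from left to right, is a 1,3-dipolar cycloaddition of a nitrile imine to an alkyne.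

Reading the labels across the arrow, two bonds form, C9-C2 and N8-C3. C9-C2 joins the carbon with the aryl group to the carbon with the hydrogen atom, and N8-C3 joins the nitrogen with the methyl group to the carbon with the chlorine atom. C9-N7 and C2-C3, each drawn triple on the left, stand as ring bonds on the right, and N7-N8 lies in that ring as well. The drawing fixes which atoms end up linked. It leaves open what the path between the two sides looks like.

For the path, energies are given in electronic energy at B3LYP-D3(BJ)/def2-SVP in the gas phase, unless something else is named, and a barrier is counted from the complex of the two partners. Further, charges are IAO charges and bond orders are Wiberg bond orders in the IAO basis.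

Where on the path does the transition state lie? The transition state comes at 19% of the stretch of the path in which the bonds change. The calculation assigns this saddle point a 7.2 kcal/mol barrier in electronic energy above the complex of the two partners at B3LYP-D3(BJ)/def2-SVP in the gas phase. The same saddle point carries a 9.4 kcal/mol barrier in electronic energy above the complex of the two partners at ωB97M-V/def2-TZVP//B3LYP-D3(BJ)/def2-SVP in the gas phase.

How far have the two forming bonds changed at that saddle point? The two forming bonds have made 14% of their change in bond order at the transition state, on average: by that measure (under 40% early, over 60% late) it is early; where it lies on the way, in per cent of the stretch, is another measure. And which of the pair, C9-C2 or N8-C3, stands further on there? At the transition state, C9-C2 and N8-C3 are about equally far along.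

Next, the atoms to look at are C9 with C2 and N8 with C3: at 25% of the stretch of the path in which the bonds change the electronic energy at B3LYP-D3(BJ)/def2-SVP in the gas phase is 6.7 kcal/mol above the complex of the two partners, with C9-C2 at 2.35 Å (bond order 0.26), N8-C3 at 2.33 Å (0.23).

Do C9-C2 and N8-C3 change together or one after the other? Along the path C9-C2 and N8-C3 change together. Along the path the bonds change in one stage. Bond by bond, C9-C2 is half changed at 51% of the stretch of the path in which the bonds change, and N8-C3 is half changed at 54% of that stretch.

The same atom pairs, C9 with C2 and N8 with C3, are the ones to look at again: at 97% of the stretch of the path in which the bonds change the electronic energy at B3LYP-D3(BJ)/def2-SVP in the gas phase is 90.1 kcal/mol below the complex of the two partners, with C9-C2 at 1.53 Å (bond order 1.20), N8-C3 at 1.43 Å (1.16).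

At 97% of that stretch the path is not yet at its end: the energy there lies 23.0 kcal/mol above the minimum at the product end of the path. The step carries a -113.1 kcal/mol reaction energy in electronic energy between the minima at the two ends of the path at B3LYP-D3(BJ)/def2-SVP in the gas phase.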